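The diene `[CH2:1]=[CH:4]/[CH:6]=[CH:7]/C` has two ends that differ as drawn: C1 is a methylene end, and C7 bears a methyl group. The dienophile `O=C1[CH:3]=[CH:5]C(=O)N1C1CC1` is a ring of five atoms. Its double bond joins C3 and C5, each of these two carbons is bonded to one carbonyl carbon, and the nitrogen between the two carbonyl groups carries a cyclopropyl group. The reaction that joins the two molecules is `C/[CH:7]=[CH:6]/[CH:4]=[CH2:1].O=C1N(C2CC2)C(=O)[CH:5]=[CH:3]1>>C[C@@H:7]1[CH:6]=[CH:4][CH2:1][C@@H:3]2C(=O)N(C3CC3)C(=O)[C@H:5]12`. C1-C3 forms and C7-C5 forms, in the same step. C4-C6 rises to a double bond. C1-C4 drops to a single bond, C6-C7 drops to a single bond, and C3-C5 drops to a single bond. The drawn product keeps the ring of five atoms and fuses it, at C3 and C5, to a new carbon ring of six atoms, which holds its double bond between C4 and C6.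

Both paths involve exactly these bonds, and at each transition state the reacting atoms form a ring of six atoms. The two paths go by the names endo and exo. The endo path leads to `C[C@@H:7]1[CH:6]=[CH:4][CH2:1][C@@H:3]2C(=O)N(C3CC3)C(=O)[C@H:5]12`, and the exo path leads to `C[C@H:7]1[CH:6]=[CH:4][CH2:1][C@@H:3]2C(=O)N(C3CC3)C(=O)[C@@H:5]21`. As drawn, these two products differ in the configuration at C7 and share that at C3 and C5.

A blind forecast from the structures would start with the two carbonyl groups. The forecaster pictured the carbonyl groups of the endo arrangement overlapping with C4 and C6. The forecaster reasoned that this overlap would stabilise the endo transition state and that the exo arrangement would lack it. The forecaster judged that the methyl group on C7 would at most trim that preference. The forecaster thought that the cyclopropyl group on nitrogen would be remote and would not differentiate the two paths. The forecaster expected that the endo path would have the lower barrier and guessed a size for the gap.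

Energies are given in electronic energy at ωB97M-V/def2-TZVP//B3LYP-D3(BJ)/def2-SVP in the gas phase, unless something else is named, and a barrier is counted from the separated molecules. On the order of the two barriers, the blind forecast that the endo path would have the lower barrier holds: the barrier in electronic energy above the separated molecules at ωB97M-V/def2-TZVP//B3LYP-D3(BJ)/def2-SVP in the gas phase on the exo path, 13.3 kcal/mol, is higher than that on the endo path, 10.4 kcal/mol. The blind forecast of 2.0 kcal/mol for the gap by which the endo path would lie below the other, both barriers taken in electronic energy above the separated molecules at ωB97M-V/def2-TZVP//B3LYP-D3(BJ)/def2-SVP in the gas phase, came out 0.9 kcal/mol too small, which counts as a hit.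

In the calculation, the barrier in electronic energy above the separated molecules at ωB97M-V/def2-TZVP//B3LYP-D3(BJ)/def2-SVP in the gas phase of the endo path lies 2.9 kcal/mol below that of the exo path. For these two routes from the same starting molecules, the endo path is favoured over the exo path, of the paths computed.

What, then, sets the two transition states apart? The question goes to C1-C3 and C7-C5, and to the atoms C1, C3, C5 and C7 at their ends. Bond orders are Wiberg bond orders in the IAO basis and charges are IAO charges, at B3LYP-D3(BJ)/def2-SVP. The two paths are about the same in the share of its change in bond order that C1-C3 has made, the share of its change in bond order that C7-C5 has made, the charge on C1, the charge on C7, the charge on C3 and the charge on C5, all at the transition state. As for the position of the saddle point along each path, the transition state is early in both paths.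

How do the two products compare? The reaction energy in electronic energy between the separate, relaxed molecules of the two sides at ωB97M-V/def2-TZVP//B3LYP-D3(BJ)/def2-SVP in the gas phase on the exo path, -47.7 kcal/mol, and that on the endo path, -48.4 kcal/mol, are about the same.

A second pair of barriers belongs to the optimised structures themselves: the barrier in electronic energy above the separated molecules at B3LYP-D3(BJ)/def2-SVP in the gas phase on the endo path, 3.4 kcal/mol, is lower than that on the exo path, 5.9 kcal/mol.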